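What did the forecaster have in hand, and what was kept from it? It had the two drawn structures, the list of bonds that change, and the question. It had no energy, no length and no bond order from any calculation.

The structures themselves can be read by anyone. The reactant `C[C:8]1=C[C:3](C)=[C:2](C)[C:1]1=O` is a five-membered ring with a carbonyl carbon, C1, flanked by C8 and C2. The product `C[C:2](=[C:1]=O)[C:3]1(C)C=[C:8]1C` holds a three-membered ring, and C1 now stands outside it as the middle carbon of a ketene group. In labels the step is `C[C:8]1=C[C:3](C)=[C:2](C)[C:1]1=O>>C[C:8]1=C[C:3]1(C)[C:2](C)=[C:1]=O`. C1-C8 breaks. C8-C3 forms and closes the small ring. The reacting atoms C1, C2, C3 and C8 make up a ring of four atoms at the transition state.

How high should such a step lie? The forecaster reasoned that a single bond is given up with only partial payment from the new one. It reasoned that the product carries a three-membered ring and a ketene in place of a conjugated ring ketone. Against this, the forecaster thought that the cyclic arrangement of the starting ring makes the reactant itself costly, which should take something off the price. It also expected the methyl groups to steady whatever radical or cationic character builds up on the migrating and receiving carbons. Weighing these, the forecaster concluded that the barrier should be high.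

Where should the saddle point sit? The forecaster judged the product to lie above the reactant, so it expected a transition state that looks like the product. The breaking bond should then be clearly stretched, and the forming bond was expected to be already a partial bond of fairly short reach.

What has to be known to test this? The geometry comes before anything else. The calculation gives C1-C8 at 1.52 Å at the reactant end of the path, and the saddle point shows 1.80 Å for C8-C3 and 2.15 Å for C1-C8 at the transition state. The new bond ends as C8-C3 at 1.51 Å at the product end of the path.

Lengths alone do not say how far a bond has changed, and a second measure is needed; by bond order is meant the Wiberg bond order in the IAO basis, by charge the IAO charge, at B3LYP-D3(BJ)/def2-SVP. By that measure the calculation gives C8-C3 with a bond order of 0.57 at the transition state and C1-C8 with a bond order of 0.29. As for the overall position, on average the two forming and breaking bonds stand at 66% of their change in bond order. As for the course of the path, along the path the bonds change in one stage.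

Does charge gather on the receiving carbon? The calculation gives a charge of 0.03 e on C3 at the reactant end of the path and then a charge of 0.13 e on C3 at the transition state.

Now the energy, and a convention has to be fixed beforehand: energies are given in electronic energy at ωB97M-V/def2-TZVP//B3LYP-D3(BJ)/def2-SVP in the gas phase, unless something else is named, and a barrier is counted from the minimum at the reactant end of the path. The calculation gives an 83.6 kcal/mol barrier in electronic energy above the minimum at the reactant end of the path at ωB97M-V/def2-TZVP//B3LYP-D3(BJ)/def2-SVP in the gas phase. For the two ends of the path it gives a reaction energy of 54.7 kcal/mol in electronic energy between the minima at the two ends of the path at ωB97M-V/def2-TZVP//B3LYP-D3(BJ)/def2-SVP in the gas phase.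

The verdicts can then be taken item by item. On the breaking bond: the blind forecast of 2.15 Å for C1-C8 at the transition state came out exactly right, which counts as a hit. On the forming bond: the forecast of 2.05 Å for C8-C3 came out 0.25 Å too long. On the position of the saddle point: the blind forecast that the transition state would be late holds: this is a late transition state. On the height of the barrier: the blind forecast of 40.0 kcal/mol for the barrier in electronic energy above the minimum at the reactant end of the path at ωB97M-V/def2-TZVP//B3LYP-D3(BJ)/def2-SVP in the gas phase came out 43.6 kcal/mol too low.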